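I start at the reactant end, with the structure as drawn and every bond still as the left side shows it. The reaction is `C[Si](C)(C)C[N+:8]([CH-:7][C:9](C)=[CH2:3])=[CH2:6]>>C[Si](C)(C)C[N:8]1[CH:7]=[C:9](C)[CH2:3][CH2:6]1`. As drawn, from left to right, this step is a 1,5-electrocyclisation of a C-vinyl azomethine ylide.

I read the left side atom by atom. N8 carries the positive charge and C7 the negative charge. N8 is double-bonded to C6, a methylene end. C7 is single-bonded to N8 and to C9. C9 bears a methyl group and is double-bonded to C3, the other methylene end. N8 also holds a methylene that carries the trimethylsilyl group. So I have an open chain, C3, C9, C7, N8, C6, with a methylene carbon at each end.

Now the right side. C3 and C6 are bonded, so the chain has closed. The product is neutral and holds a five-membered ring. The one bond that forms is C6-C3. C7-C9 rises to a double bond. N8-C6 drops to a single bond. C9-C3 drops to a single bond. The trimethylsilyl arm stays on N8 on both sides. I commit to C6-C3 as the bond to watch.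

Before any number I fix the terms. The level is B3LYP-D3(BJ)/def2-SVP in the gas phase and the energies are given in electronic energy, unless something else is named; a barrier is counted from the minimum at the reactant end of the path. By bond order is meant the Wiberg bond order in the IAO basis, by charge the IAO charge. The path runs in one stage.

Where does the transition state lie? The transition state comes at 39% of the stretch of the path in which the bonds change. I look at C6-C3 there. At 39% of the stretch of the path in which the bonds change the electronic energy at B3LYP-D3(BJ)/def2-SVP in the gas phase is 11.1 kcal/mol above the minimum at the reactant end of the path, with C6-C3 at 2.43 Å (bond order 0.44).

How high is the barrier? The computed climb is an 11.1 kcal/mol barrier in electronic energy above the minimum at the reactant end of the path at B3LYP-D3(BJ)/def2-SVP in the gas phase. Beside it stands a 10.6 kcal/mol barrier in electronic energy above the minimum at the reactant end of the path at ωB97M-V/def2-TZVP//B3LYP-D3(BJ)/def2-SVP in the gas phase.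

How far has the bond change come at the transition state? Judged by how far the bond change has come at the transition state, 34% (under 40% early, over 60% late), the transition state is early; the per cent of the stretch says where it lies on the way, which is another measure.

I stay with the new bond, C6-C3. At what point of the stretch is C6-C3 half changed? C6-C3 is half changed at 51% of the stretch of the path in which the bonds change.

Next I take C6-C3 once more. At 95% of the stretch of the path in which the bonds change the electronic energy at B3LYP-D3(BJ)/def2-SVP in the gas phase is 19.8 kcal/mol below the minimum at the reactant end of the path, with C6-C3 at 1.75 Å (bond order 0.95). The point at 95% of that stretch is not the path's end: its energy stands 14.4 kcal/mol above the minimum at the product end of the path. The calculation gives a -34.2 kcal/mol reaction energy in electronic energy between the minima at the two ends of the path at B3LYP-D3(BJ)/def2-SVP in the gas phase.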